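`CC[N+:4](=[CH2:2])[O-:9].FC(F)(F)[N:5]=[CH2:1]`

Both reactions use the same partner, `[CH2:1]=[N:5]C(F)(F)F`, a methylene imine with a trifluoromethyl group on N5, and the other molecule brings the same reacting core each time: C2 double-bonded to N4, with O9 on N4 carrying the negative charge. Drawn out for the ethyl member, the reaction is `CC[N+:4](=[CH2:2])[O-:9].FC(F)(F)[N:5]=[CH2:1]>>CC[N:4]1[CH2:2][N:5](C(F)(F)F)[CH2:1][O:9]1`. C2-N5 forms and O9-C1 forms, C2-N4 drops to a single bond and N5-C1 drops to a single bond, and the product holds a ring of five atoms: N4, C2, N5, C1 and O9.

One thing differs, the group on N4: ethyl in one reaction, cyclopropyl in the other, `C1CC1[N+:4](=[CH2:2])[O-:9]`. N4 takes on no new bond itself. It is bonded directly to C2 and O9, and each of those two atoms takes on a new bond.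

What does swapping ethyl for cyclopropyl at that spot do to the barrier? Does C2-N5, the new bond at the carbon on N4, come along as it did with ethyl? Does O9-C1, at the oxygen on N4? Do the charges on the reacting atoms move? And where does the step end?

For the energies, the level is ωB97M-V/def2-TZVP//B3LYP-D3(BJ)/def2-SVP in the gas phase and the energies are given in electronic energy, unless something else is named; a barrier is counted from the separated molecules. On the barrier itself, from the ethyl member to the cyclopropyl member the barrier in electronic energy above the separated molecules at ωB97M-V/def2-TZVP//B3LYP-D3(BJ)/def2-SVP in the gas phase goes up by 1.7 kcal/mol, from 2.0 kcal/mol to 3.7 kcal/mol.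

Now to the two transition states, taken side by side. In both members the reacting atoms form a ring of five atoms, and the shape is endo. The transition state is central in both members. For the bonds and atoms, the bond orders are of Wiberg's kind, in the IAO basis and the charges are IAO charges, at B3LYP-D3(BJ)/def2-SVP. C2-N5 sits at the carbon attached to N4 and is the bond to look at next, with O9-C1 at the oxygen attached to N4 beside it. Across C2-N5 and O9-C1, the two members are about the same in the mean share of their change in bond order that the two forming bonds have made, the charge on C2, the charge on O9, the charge on N5, the charge on C1 and the synchronicity, all at the transition state.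

That leaves the end of the step, the finished five-membered ring with N4 carrying ethyl or cyclopropyl. Here the reaction energy in electronic energy between the separate, relaxed molecules of the two sides at ωB97M-V/def2-TZVP//B3LYP-D3(BJ)/def2-SVP in the gas phase for the ethyl member, -30.6 kcal/mol, and that for the cyclopropyl member, -31.4 kcal/mol, are about the same.

Last, the two barriers from the geometry calculation: the barrier in electronic energy above the separated molecules at B3LYP-D3(BJ)/def2-SVP in the gas phase for the cyclopropyl member, 0.4 kcal/mol, is higher than that for the ethyl member, -1.7 kcal/mol.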